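`O=[C:1]1[CH:8]=[C:5](Cl)[C@@H:9]1C1CC1`

This case concerns a single four-membered ring, and much of it can be read from the drawing before any energy is considered. C1 carries the carbonyl oxygen. Its two ring neighbours are C8, which bears only a hydrogen, and C9, which bears a hydrogen and the cyclopropyl group and is a stereocentre as drawn. C5, the ring carbon opposite C1, carries the chlorine and is joined to C8 by the ring double bond. The chlorine therefore stands on a carbon next to C9, and the cyclopropyl group stands on a carbon next to C1.

The reaction as drawn is `O=[C:1]1[CH:8]=[C:5](Cl)[C@@H:9]1C1CC1>>O=[C:1]=[CH:8]/[C:5](Cl)=[CH:9]/C1CC1`.

As drawn, from left to right, this step is an electrocyclic ring opening of a cyclobutenone to a vinylketene.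

A comparison of the two sides gives the bonds that change. C1-C9 breaks, and with it the four-membered ring is lost. C1-C8 rises to a double bond, C5-C9 rises to a double bond, and C8-C5 drops to a single bond. Of these four bonds, one breaks and none forms. On the right, C1 is the central carbon of the ketene unit, bonded to the oxygen and to C8, and the chain runs on through C5 to C9, which ends it with the cyclopropyl group. The chlorine stays on C5 on both sides, and the three-membered ring of the cyclopropyl group is untouched.

What might one anticipate from these structures alone? The forecaster reasoned that ring openings of this kind should have accessible barriers. It judged that the cyclopropyl group on C9 should shave something off the climb of the unsubstituted ring. It argued that the chlorine on C5 should have a small effect on the barrier. The forecaster reasoned that the step should be close to thermoneutral, so the transition state should lie roughly midway along the breaking of C1-C9. It pictured one reorganization with no intermediate, so the path should run in one stage.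

From here on, the level is B3LYP-D3(BJ)/def2-SVP in the gas phase and the energies are given in electronic energy, unless something else is named; a barrier is counted from the minimum at the reactant end of the path. By bond order is meant the Wiberg bond order in the IAO basis.

The next bond to ask about is C1-C9. How long is it near the middle of the stretch? At 49% of the stretch of the path in which the bonds change the electronic energy at B3LYP-D3(BJ)/def2-SVP in the gas phase is 21.3 kcal/mol above the minimum at the reactant end of the path, with C1-C9 at 2.05 Å (bond order 0.48).

Where, then, is the summit? The transition state lies at 54% of the stretch of the path in which the bonds change. The saddle point itself is the next place to look at in the molecule. At 54% of the stretch of the path in which the bonds change the electronic energy at B3LYP-D3(BJ)/def2-SVP in the gas phase is 21.6 kcal/mol above the minimum at the reactant end of the path, with C1-C9 at 2.10 Å (bond order 0.42).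

Expressed as a barrier, the climb comes out as a 21.6 kcal/mol barrier in electronic energy above the minimum at the reactant end of the path at B3LYP-D3(BJ)/def2-SVP in the gas phase. Beside it stands a 25.5 kcal/mol barrier in electronic energy above the minimum at the reactant end of the path at ωB97M-V/def2-TZVP//B3LYP-D3(BJ)/def2-SVP in the gas phase.

On the height of that climb, the blind forecast of 26.0 kcal/mol for the barrier in electronic energy above the minimum at the reactant end of the path at B3LYP-D3(BJ)/def2-SVP in the gas phase was 4.4 kcal/mol too high.

For the breaking bond taken by itself, C1-C9 is half changed at 50% of the stretch of the path in which the bonds change. As for the location of the saddle point, the blind forecast that the transition state would be central holds: judged by how far the bond changes have come, the transition state is central. The forecast that the path would run in one stage holds: along the path the bonds change in one stage.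

Beyond the saddle point, the same bond is again the thing to look at in the molecule. At 76% of the stretch of the path in which the bonds change the electronic energy at B3LYP-D3(BJ)/def2-SVP in the gas phase is 16.5 kcal/mol above the minimum at the reactant end of the path, with C1-C9 at 2.32 Å (bond order 0.18). The point at 76% of that stretch is not the path's end: its energy stands 19.9 kcal/mol above the minimum at the product end of the path. The step has a -3.4 kcal/mol reaction energy in electronic energy between the minima at the two ends of the path at B3LYP-D3(BJ)/def2-SVP in the gas phase.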